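`C[C:8](Cl)=[CH2:9].Clc1ccc([C:7](=[O:2])[O:1][OH:10])cc1`

I start with what is drawn. C8 carries a chlorine and a methyl group, and it is double-bonded to C9, a methylene end. In the other partner O10 holds H10 and is joined to O1. O1 sits on C7. C7 also bears O2 as a carbonyl oxygen, and it hangs on a benzene ring that carries a chlorine. I write the step down: `C[C:8](Cl)=[CH2:9].Clc1ccc([C:7](=[O:2])[O:1][OH:10])cc1>>C[C@@:8]1(Cl)[CH2:9][O:10]1.Clc1ccc([C:7]([OH:2])=[O:1])cc1`. As drawn, from left to right, this step is an epoxidation of an alkene by a peracid (the Prilezhaev reaction).

Now I list the bonds. Three form: C9-O10, C8-O10 and H10-O2. Two break: O10-H10 and O10-O1. C9-C8 drops to a single bond. O1-C7 rises to a double bond, and C7-O2 drops to a single bond. The drawn products are the three-membered ring `C[C@@]1(Cl)CO1` and the acid `O=C(O)c1ccc(Cl)cc1`.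

What would one expect from the structures alone? The forecaster reasoned that the chlorine on C8 should raise the barrier somewhat. It expected the methyl group on C8 to compensate in part. The forecaster argued that the ring chlorine should make the peracid a slightly better electrophile. The forecaster judged that the barrier should land in the middle range. The forecaster reasoned that peroxide cleavage and proton transfer would lag behind the attack on O10, so C9-O10 should change before O10-O1. It pictured a central transition state, with the forming bonds partly made and the peroxide bond stretched. The forecaster expected one continuous stage through a single transition state.

Now I turn to the calculation. The setting, unless another is named: electronic energy, B3LYP-D3(BJ)/def2-SVP, the gas phase, with a barrier measured from the complex of the two partners. By bond order is meant the Wiberg bond order in the IAO basis, by charge the IAO charge.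

I watch O10 and its links to C9, C8, H10 and O1. The point at 25% of the stretch of the path in which the bonds change has an electronic energy at B3LYP-D3(BJ)/def2-SVP in the gas phase of 20.3 kcal/mol above the complex of the two partners, with 2.05 Å for C9-O10 (bond order 0.26), 2.34 Å for C8-O10 (0.15), 1.65 Å for H10-O2 (0.14), 1.01 Å for O10-H10 (0.72), 1.74 Å for O10-O1 (0.64).

Where does the transition state lie? The transition state comes at 36% of the stretch of the path in which the bonds change. The blind forecast that the transition state would be central does not hold: at the transition state the several forming and breaking bonds stand, on average, at 28% of their change in bond order; under 40% counts as early and over 60% as late, so it is early; the per cent of the stretch measures something else, the place on the way.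

How high is that saddle? The calculation arrives at a barrier that comes to 30.7 kcal/mol above the complex of the two partners, in electronic energy at ωB97M-V/def2-TZVP//B3LYP-D3(BJ)/def2-SVP in the gas phase. Next to it I set a barrier that comes to 21.6 kcal/mol above the complex of the two partners, in electronic energy at B3LYP-D3(BJ)/def2-SVP in the gas phase. The blind forecast of 16.0 kcal/mol for the barrier in electronic energy above the complex of the two partners at B3LYP-D3(BJ)/def2-SVP in the gas phase lies 5.6 kcal/mol under the calculated value.

Do the bonds change together or one after the other? Along the path C8-O10 lags behind C9-O10. Along the path O10-O1 changes before H10-O2. Along the path H10-O2 and O10-H10 change together. Turning to the pair C9-O10 and O10-O1, the blind forecast that C9-O10 would change before O10-O1 along the path has the numbers leaning against it: measured against a full single bond, the bond orders early on the path put O10-O1 ahead, though not by enough on every measure for a firm call.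

How many stages does the path have? The forecast that the path would run in one stage holds: the path runs in one stage.

I move on to H10 and its links to O2 and O10. The point at 75% of the stretch of the path in which the bonds change has an electronic energy at B3LYP-D3(BJ)/def2-SVP in the gas phase of 3.5 kcal/mol above the complex of the two partners, with 1.47 Å for C9-O10 (bond order 0.89), 1.94 Å for C8-O10 (0.50), 1.42 Å for H10-O2 (0.34), 1.16 Å for O10-H10 (0.52), 2.22 Å for O10-O1 (0.08). From the point at 75% of that stretch the energy has 58.4 kcal/mol yet to fall to the minimum at the product end of the path. Last comes a -54.9 kcal/mol reaction energy between the minima at the two ends of the path, in electronic energy at B3LYP-D3(BJ)/def2-SVP in the gas phase.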